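`c1ccc(O[C@H:5]([CH2:6][CH:7]=[CH2:1])[CH:2]=[CH2:4])cc1>>c1ccc(O/[CH:5]=[CH:2]/[CH2:4][CH2:1][CH:7]=[CH2:6])cc1`

`CNC(=O)[C@H:5]([CH2:6][CH:7]=[CH2:1])[CH:2]=[CH2:4]>>CNC(=O)/[CH:5]=[CH:2]/[CH2:4][CH2:1][CH:7]=[CH2:6]`

As drawn, from left to right, either reaction is a Cope rearrangement.

What stays the same in both is the six-carbon stretch that does the work. C5 is a stereocentre with one hydrogen and two arms: an allyl arm running through C6 and C7 to the end carbon C1, and a vinyl arm running through C2 to the end carbon C4. The two end carbons join: C1-C4 forms, and C6-C5 breaks. C7-C6 rises to a double bond, and so does C5-C2. C1-C7 drops to a single bond, and so does C2-C4. The one thing changed is the group on C5, and C5 is an atom that loses a bond, so the group sits directly on a reacting atom. The phenoxy member has a phenyl ring joined to C5 through oxygen. The methylcarbamoyl member has a carbonyl carbon on C5, and that carbon also bears a nitrogen with one methyl and one hydrogen. Each product is an open chain with C6 at its free alkene end, C1 and C4 as two methylene groups in the middle, and the group on C5 at the other end, on an alkene that is trans across C5 and C2. That makes an enol ether for the phenoxy member and an unsaturated amide for the methylcarbamoyl member.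

Gaps of 1.0 kcal/mol or less are left uncalled; both kinds of energy rest on the geometries computed at B3LYP-D3(BJ)/def2-SVP, and the harmonic frequencies are computed there too; all barriers here come from one level, B3LYP-D3(BJ)/def2-SVP, in the gas phase; for either member a barrier is the height above the reactant at its lowest located minimum; 298.15 K and 1 atm, ideal gas, are the conditions of the free energies.

The phenoxy member's barrier stands at 31.8 kcal/mol and the methylcarbamoyl member's at 30.2 kcal/mol in electronic energy; the methylcarbamoyl member's is the lower by 1.6 kcal/mol.

The barriers in free energy are 32.6 kcal/mol for the phenoxy member and 30.5 kcal/mol for the methylcarbamoyl member; between the two lies a gap of 2.1 kcal/mol, the methylcarbamoyl member being the lower.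

Going from electronic energy to free energy, the barrier of the phenoxy member moves by +0.8 kcal/mol, that of the methylcarbamoyl member by +0.3 kcal/mol; the methylcarbamoyl member's barrier less the phenoxy member's makes a gap of -1.6 kcal/mol before the change and of -2.1 kcal/mol after, a move of 0.5 kcal/mol.

With 254 pairs of 197 reactions of this class counted, by size, the median move is 0.7 kcal/mol for a barrier and 0.4 kcal/mol for a gap, and eight gaps of ten move by 0.7 kcal/mol or less; among the 154 pairs with a called gap in electronic energy the order is the same in free energy for 143, the other way round for none and too close to call for 11; the count takes in this pair too.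

For a further pair of this class, the gap in free energy is usually found within 0.7 kcal/mol of the gap in electronic energy; a single barrier moves further, though by less than twice as much: 0.7 kcal/mol in the median against 0.4 kcal/mol; these numbers leave aside how near the harmonic treatment comes to the truth.

This pair's own move of the gap, 0.5 kcal/mol, lies within the 0.7 kcal/mol that covers eight cases of ten; the order of the two holds, with the methylcarbamoyl member the lower in electronic energy as in free energy.

How often such an estimate holds was counted on some computed cases of the class; for further cases it may hold less often.

Outside that comparison, on the same geometries, the more reliable ωB97M-V/def2-TZVP gives electronic barriers of 39.0 kcal/mol for the phenoxy member and 36.5 kcal/mol for the methylcarbamoyl member.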